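`CC(=O)[C:2]([CH-:9][N+:3]#[C:4]C)=[C:10](C)[CH3:8]>>CC(=O)/[C:2](=[CH:9]/[N:3]=[CH:4]/C)[C:10](C)=[CH2:8]`

`C[C:4]#[N+:3][CH-:9][C:2](Oc1ccccc1)=[C:10](C)[CH3:8]>>C/[CH:4]=[N:3]/[CH:9]=[C:2](/Oc1ccccc1)[C:10](C)=[CH2:8]`

The two reactions drawn here belong to one class: read from left to right, each is a [1,6] shift of hydrogen from a methyl group, cis to the dipole on the far carbon of the vinyl group, to the nitrile carbon of a C-vinyl nitrile ylide, giving a 2-azatriene.

One change separates the two structures: the group on C2 is acetyl in the acetyl member and phenoxy in the phenoxy member. In the acetyl member, C2 is bonded to the carbonyl carbon of that group; in the phenoxy member, it is bonded to the oxygen that carries the benzene ring. The rest of the drawings is shared, so I write it once for both. Each reactant is an open chain with a formal plus on N3 and a formal minus on C9. C4 carries a methyl group and is triple-bonded to N3, N3 is joined to C9, C9 is joined to C2, and C2 is double-bonded to C10, which carries two methyl groups. One of those methyl groups is C8, and it holds the hydrogen that moves, H8. H8-C8 breaks and H8-C4 forms. In the same step, C8-C10 rises to a double bond, C2-C9 rises to a double bond, C10-C2 drops to a single bond, and the triple bond between nitrogen and carbon is redrawn as a double bond. The changed group stands on C2, an atom of the redrawn bonds, separated from C8 by C10 and from C4 by C9 and N3. Each product is an uncharged azatriene: C8 is a methylene end, C4 carries the former H8 and its methyl group, and the acetyl or phenoxy group is still on C2.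

The level and the medium stay the same throughout: B3LYP-D3(BJ)/def2-SVP, in the gas phase; no lower barrier is named where the two lie within 1.0 kcal/mol; the two barriers have the same kind of zero: the reactant at its lowest located minimum; one set of geometries, from B3LYP-D3(BJ)/def2-SVP, serves both kinds of energy, and the harmonic frequencies come from there too; for the free energies every molecule counts as an ideal gas at 1 atm and 298.15 K.

The acetyl member comes to a barrier of 8.6 kcal/mol in electronic energy, the phenoxy member to one of 13.4 kcal/mol, a gap of 4.8 kcal/mol with the acetyl member as the lower.

In free energy the calculation gives 9.0 kcal/mol for the acetyl member and 13.4 kcal/mol for the phenoxy member, a gap of 4.4 kcal/mol with the acetyl member as the lower.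

The acetyl member's barrier moves by +0.4 kcal/mol from electronic energy to free energy, the phenoxy member's by 0.0 kcal/mol; the phenoxy member's barrier less the acetyl member's makes a gap of +4.8 kcal/mol before the change and of +4.4 kcal/mol after, a move of 0.4 kcal/mol.

Across 162 counted pairs of 148 reactions in this class, a barrier's move has a median size of 0.7 kcal/mol, a gap's move one of 0.4 kcal/mol, and eight of ten gaps move by no more than 0.8 kcal/mol; of the 55 pairs with a called gap in electronic energy the order is the same in free energy for 45, the other way round for none and too close to call for 10; this pair is among those counted.

If a further pair of this class is in question, what the gap is in electronic energy serves as the estimate in free energy, and eight of ten stay within 0.8 kcal/mol of that; the barriers themselves move somewhat further: 0.7 kcal/mol in the median against 0.4 kcal/mol, less than twice as far; how true the harmonic treatment is lies outside these numbers.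

Here the gap moves by 0.4 kcal/mol, which is within the allowance of 0.8 kcal/mol; the order of the two holds, with the acetyl member the lower in electronic energy as in free energy.

How often such an estimate holds was counted on some computed cases of the class; for further cases it may hold less often.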